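Question: for the step `C/[N:2]=[C:7](/N)[N:6](O)[CH2:9]N>>C[N:2](/[C:7](N)=[N:6]/O)[CH2:9]N`, what would somebody forecast from the drawn structures alone, what does the calculation give, and what became of each guess?

The forecaster could see the reactant `C/[N:2]=[C:7](/N)[N:6](O)[CH2:9]N`, the product `C[N:2](/[C:7](N)=[N:6]/O)[CH2:9]N`, the list of bonds that change and the ring of four atoms that the reacting atoms form. It could see no energy, no distance and no bond order of the saddle point. The drawn structures say this much. In the reactant the methylene carbon C9 is bonded to N6, the nitrogen that bears the hydroxyl group, and C7 is doubly bonded to N2, the nitrogen that bears the methyl group. In the product C9 is bonded to N2. Between the two pictures C9-N6 breaks and C9-N2 forms, while N2-C7 drops to a single bond and C7-N6 rises to a double bond. C9 keeps its own amino group on both sides.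

The forecaster reasoned that a four-centred shift of an alkyl carbon should be demanding, because the migrating carbon would be poorly bonded to either nitrogen at the saddle point. It thought that two features should soften the cost. The forecaster argued that the lone pair of the amino group on C9 could donate into that carbon as the old bond loosened. It reasoned that N2 would offer a lone pair to the incoming carbon. The forecaster concluded that the barrier should be demanding without being extreme. On the geometry, the forecaster reasoned that the breaking and the forming bond are of one type and that the two sides should be close in stability. It expected C9 to be roughly equidistant from the two nitrogens, with both contacts stretched beyond a normal single bond. From that symmetry the forecaster inferred that the transition state should be central.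

Now the calculation, beginning with the geometry. The saddle point shows lengths of 2.40 Å for C9-N6 and 2.49 Å for C9-N2 at the transition state. For what follows on bonding, the charges are IAO charges and the bond orders are of Wiberg's kind, in the IAO basis, at B3LYP-D3(BJ)/def2-SVP on the data set's geometries. The two contacts of the migrating carbon appear as C9-N6 with a bond order of 0.24 at the transition state and C9-N2 with a bond order of 0.22. The frame between the nitrogens shows N2-C7 with a bond order of 1.45 and C7-N6 with a bond order of 1.33. On how far each contact has come: C9-N6 has made 77% of its change in bond order, and C9-N2 has made 22% of its change in bond order. As a mean, the two forming and breaking bonds have made 49% of their change in bond order on average. The atoms of these contacts carry a charge of -0.02 e on C9, a charge of -0.45 e on N2 and a charge of -0.34 e on N6.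

For the energies, the level is B3LYP-D3/TZVP in the gas phase and the energies are given in electronic energy, unless something else is named; a barrier is counted from the reactant as the data set optimised it on its own. The energies are the RGD1 data set's own, at B3LYP-D3/TZVP; the set assigned the saddle point to this reaction with a trained classifier and reports no path followed from it at a DFT level; bond orders and charges are ours, at B3LYP-D3(BJ)/def2-SVP on the data set's geometries. The data set lists this step in the opposite direction: the side told here as the reactant is the one that it lists as the product, and the barrier told here is counted from the data set's own energies of the saddle point and of that side. The calculation gives a 50.0 kcal/mol barrier in electronic energy at B3LYP-D3/TZVP in the gas phase (above the reactant as the data set optimised it on its own). Between the two sides it gives a reaction energy of -3.8 kcal/mol in electronic energy at B3LYP-D3/TZVP in the gas phase (between the molecules of the two sides, each as the data set optimised it on its own). For the back reaction it gives a reverse barrier in electronic energy at B3LYP-D3/TZVP in the gas phase (above the product as the data set optimised it on its own) that comes to 53.7 kcal/mol.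

The verdicts, item by item. On the height of the barrier: the blind forecast of 32.0 kcal/mol for the barrier in electronic energy at B3LYP-D3/TZVP in the gas phase (above the reactant as the data set optimised it on its own) was 18.0 kcal/mol too low. On the breaking bond: the blind forecast of 2.08 Å for C9-N6 at the transition state was 0.32 Å too short. On the forming bond: the forecast of 2.10 Å for C9-N2 was 0.39 Å too short. On the position of the saddle point: the blind forecast that the transition state would be central holds: the saddle point is central.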